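Which groups sit on the reacting atoms, and next to them? The reaction as drawn is `CC[C@@H:2](c1ccncc1)[C:9](=O)[CH:1]=[N+:6]=[N-:8]>>CC[C@@H:2](c1ccncc1)[CH:1]=[C:9]=O.[N:6]#[N:8]`.

The step drawn here, read from left to right, is a Wolff rearrangement.

What does the reactant `CC[C@H:2]([C:9](=O)[CH:1]=[N+:6]=[N-:8])c1ccncc1` carry at each reacting atom? C2 bears one hydrogen, an ethyl group and a pyridine ring of six atoms, joined through the ring carbon opposite the ring nitrogen, and its fourth bond goes to C9. C9 is a ketone carbon: it bears the carbonyl oxygen and stands between C2 and C1. C1 bears one hydrogen and is doubly bonded to N6. N6 carries a formal positive charge and is doubly bonded to N8, which carries a formal negative charge, so the chain C1, N6, N8 is a diazo group and the reactant is a diazo ketone.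

Which bonds change? Two bonds break, C2-C9 and C1-N6, and one forms, C2-C1. C9-C1, a single bond as drawn, rises to a double bond. N6-N8, a double bond as drawn, rises to a triple bond.

What leaves, and what stays? N6 and N8 depart as the uncharged molecule `N#N`. The other product, `CC[C@H:2]([CH:1]=[C:9]=O)c1ccncc1`, is a ketene: new in it are the bond from C2 to C1 and the double bond between C9 and C1. C1 now bears its hydrogen and C2, and C9 bears the oxygen and C1.

What of the stereocentre? C2 keeps its hydrogen, ethyl group and pyridine ring, and its drawn stereo mark stands unchanged, with C1 in the place that C9 held.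

On geometries from B3LYP-D3(BJ)/def2-SVP throughout: electronic energies in the gas phase, with barriers from the reactant at its lowest located minimum.

This step's barrier is 43.5 kcal/mol at B3LYP-D3(BJ)/def2-SVP and 37.3 kcal/mol at B3LYP-D3(BJ)/def2-TZVP: it moves by -6.2 kcal/mol. Among the 97 steps of its class computed alike the median move is -5.7 kcal/mol; between -6.3 kcal/mol and -4.9 kcal/mol lie eight of ten: this step lies inside that span. In eight of ten or more of these steps the class's median, added to the barrier at B3LYP-D3(BJ)/def2-SVP, gave the barrier at B3LYP-D3(BJ)/def2-TZVP to within 0.8 kcal/mol: on a next step of the class computed alike allow for that much. Tried on this step: 37.8 kcal/mol expected, 37.3 kcal/mol found at B3LYP-D3(BJ)/def2-TZVP: off by 0.5 kcal/mol, inside the allowance.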